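`CCC(=O)c1cccc[c:2]1[O:7]/[C:9](C)=[N:4]/C>>CCC(=O)c1cccc[c:2]1[N:4](C)[C:9](C)=[O:7]`

`C/[N:4]=[C:9](\C)[O:7][c:2]1ccccc1Cl>>C[N:4]([C:9](C)=[O:7])[c:2]1ccccc1Cl`

The two reactions shown share their class: either one, taken from left to right as drawn, is a Chapman rearrangement. The single change between the two reactions is one ring substituent: the propanoyl member carries a propanoyl group where the chloro member carries a chlorine atom. On the left-hand side of each reaction stands an aryl imidate. Ring carbon C2 carries O7, O7 is bonded to C9, and C9 bears a methyl group and a double bond to N4, which carries a methyl group of its own. On the right-hand side stands a tertiary amide. There C2 carries N4, N4 bears its methyl group and C9, and C9 bears its methyl group and a double bond to O7. Between the two sides, C2-N4 forms and C2-O7 breaks. O7-C9 rises to a double bond, and C9-N4 drops to a single bond. The changed group stands on the ring carbon next to C2, on the left-hand side and on the right-hand side alike. In the propanoyl member that ring carbon is bonded to the carbonyl carbon of the propanoyl group, and in the chloro member it is bonded to chlorine. The group therefore stands on no atom whose bonds change: it is next to C2 on each side, and O7, N4 and C9 lie further off.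

Reaction energies are ranked with their signs, the more negative being the lower, and not ranked at 1.0 kcal/mol or less apart; reactants and products keep the structures optimised at B3LYP-D3(BJ)/def2-SVP, at whichever level their energy is computed; the four reaction energies are electronic energies, computed for the gas phase; for both members the reaction energy is taken between the reactant and the product, each at its lowest located minimum, right-hand side less left-hand side. The propanoyl member's reaction energy at B3LYP-D3(BJ)/def2-SVP amounts to -19.5 kcal/mol, the chloro member's to -22.1 kcal/mol: a difference of 2.6 kcal/mol, and the chloro member lies lower. The reaction energies at B3LYP-D3(BJ)/def2-TZVP are -18.5 kcal/mol (the propanoyl member) and -20.3 kcal/mol (the chloro member): the chloro member is lower in reaction energy by 1.8 kcal/mol. The difference, the chloro member's reaction energy less the propanoyl member's, is itself a reaction energy: that of a formal exchange, the chloro member's reaction run forwards and the propanoyl member's run backwards. As the level changes, the propanoyl member's reaction energy shifts by +1.0 kcal/mol, the chloro member's by +1.8 kcal/mol; the difference was -2.6 kcal/mol and becomes -1.8 kcal/mol: a change of 0.8 kcal/mol. From 132 reactions of this class 178 pairs were formed and counted: a pair's difference changes by a median of 0.2 kcal/mol, against 1.0 kcal/mol for a reaction energy alone, both as sizes; in eight pairs out of ten the change is 0.7 kcal/mol or less; for the 67 pairs that can be ranked at B3LYP-D3(BJ)/def2-SVP, the ranking at B3LYP-D3(BJ)/def2-TZVP is the same in 56, reversed in none and too close to call in 11; this pair is part of that count. In the case of one more pair from this class, take the difference at B3LYP-D3(BJ)/def2-TZVP to be its value at B3LYP-D3(BJ)/def2-SVP: within 0.7 kcal/mol of that value eight times out of ten; of the 67 ranked pairs the ranking survives in 56; the 0.2 kcal/mol of a difference compares with 1.0 kcal/mol for a reaction energy on its own: at least double; whether either level is right in itself, these counts do not say. Held against that rule, this pair's difference changes by 0.8 kcal/mol, outside the rule's 0.7 kcal/mol; and the chloro member keeps the lower reaction energy from B3LYP-D3(BJ)/def2-SVP to B3LYP-D3(BJ)/def2-TZVP.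

How often such an estimate holds was counted on some computed cases of the class; for further cases it may hold less often.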